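On seeing `Clc1cccc(/[CH:1]=[CH:6]/[O:7][CH2:3][CH:4]=[CH2:2])c1` the forecaster thought of a sigmatropic shift within an allyl vinyl ether. The drawn structures say what must happen. O7 links the vinyl carbon C6 to the allylic methylene C3, and C1 carries the chlorophenyl ring. In the product `Clc1cccc([C@H:1]([CH2:2][CH:4]=[CH2:3])[CH:6]=[O:7])c1` the bond C1-C2 is new, the bond O7-C3 is lost, and C6 with O7 has become an aldehyde group. C3-C4 rises to a double bond. C4-C2 drops to a single bond. C1-C6 drops to a single bond, and C6-O7 rises to a double bond. The reacting atoms C1, C6, O7, C3, C4 and C2 close a ring of six atoms at the transition state, and this ring has the chair shape.

The forecaster reasoned that the aryl group on C1 would act in two ways. It expected some conjugation between the aryl ring and the enol ether double bond to be given up as C1 turns toward C2. It also expected the delocalised character of the bond-forming termini to be stabilised by an aryl group on such a terminus. The chlorine in the meta position was thought to be too remote to change much. The forecaster concluded that the barrier should lie somewhat below that of the unsubstituted parent ether, and it reasoned that closing the cyclic arrangement would cost some entropy as well.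

For the geometry the forecaster assumed that the carbon-oxygen bond would be further along than the carbon-carbon bond. It expected the aryl substituent to lengthen the forming bond somewhat. The forecaster argued that the step should be strongly exergonic, since an aldehyde and a carbon-carbon bond would replace an enol ether. Its guess for the position of the transition state along the path was central.

The optimised saddle point is characterised by a single imaginary frequency of 394i cm-1. The motion along this mode involves both bonds: of the stretching of the two forming and breaking bonds in the imaginary mode, O7-C3 makes up 61%. The forming bond comes next in the geometry, and the structure has C1-C2 measuring 2.38 Å at the transition state, to be set beside C1-C2 measuring 1.54 Å at the product end of the path. The blind forecast of 2.30 Å for C1-C2 at the transition state was 0.08 Å too short, which counts as a hit. The breaking bond starts with O7-C3 measuring 1.43 Å at the reactant end of the path, and the saddle point shows O7-C3 measuring 1.96 Å at the transition state. On this second distance, the forecast of 1.95 Å for O7-C3 was 0.01 Å too short, which counts as a hit.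

How far has each bond come? A convention is needed for that question: by bond order is meant the Wiberg bond order in the IAO basis, by charge the IAO charge, at B3LYP-D3(BJ)/def2-SVP. The calculation finds a C1-C2 bond order of 0.28 at the transition state and an O7-C3 bond order of 0.40. Expressed as progress, C1-C2 stands at 28% of its change in bond order, and O7-C3 stands at 57% of its change in bond order. The four bonds of the ring that only change their order can be read in the same way. The oxygen-bearing fragment has a C6-O7 bond order of 1.43 and a C1-C6 bond order of 1.43. The allyl fragment has a C3-C4 bond order of 1.39 and a C4-C2 bond order of 1.55. The charge on the oxygen atom goes from a charge of -0.32 e on O7 at the reactant end of the path to a charge of -0.41 e on O7 at the transition state. For the two bonds that form and break, on average the two forming and breaking bonds stand at 43% of their change in bond order. As to where the saddle point lies along the path, the blind forecast that the transition state would be central holds: the saddle point is central.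

The energies remain, and their convention stands at this point: barriers are counted from the reactant at its lowest located minimum; unless something else is named they are given in free energy (harmonic, 1 M), in the gas phase, at ωB97M-V/def2-TZVP//B3LYP-D3(BJ)/def2-SVP. The two sides of the reaction are separated by a reaction energy in free energy (harmonic, 1 M) between the separate, relaxed molecules of the two sides at ωB97M-V/def2-TZVP//B3LYP-D3(BJ)/def2-SVP in the gas phase that comes to -16.4 kcal/mol. The climb to the chair saddle point is a barrier in free energy (harmonic, 1 M) above the reactant at its lowest located minimum at ωB97M-V/def2-TZVP//B3LYP-D3(BJ)/def2-SVP in the gas phase that comes to 31.5 kcal/mol. The blind forecast of 27.0 kcal/mol for the barrier in free energy (harmonic, 1 M) above the reactant at its lowest located minimum at ωB97M-V/def2-TZVP//B3LYP-D3(BJ)/def2-SVP in the gas phase was 4.5 kcal/mol too low.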